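Before any number, what is actually drawn? `CN(C)[C:8](=[S:7])[O:1][CH2:4]/[CH:6]=[CH:3]/C1CC1>>CN(C)[C:8]([S:7][C@H:3](C1CC1)[CH:6]=[CH2:4])=[O:1]` On the left, C8 carries the dimethylamino group and is bonded to both S7 and O1. O1 holds the methylene end C4, C6 stands next to it, and the alkene carbon C3 bears the cyclopropyl ring. On the right, S7 is bonded to C3, which still bears that ring, and C6 and C4 make up a terminal alkene. So S7-C3 forms and O1-C4 breaks; C8-O1 rises to a double bond, S7-C8 drops to a single bond, C4-C6 rises to a double bond and C6-C3 drops to a single bond. The step drawn here, read from left to right, is a [3,3] rearrangement of an O-allylic thiono compound to the S-allylic thiolo compound, drawn as one step. At the saddle point the reacting atoms lie in a ring of six, a chair.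

How high is the barrier of this step? And what exactly does that phrase mean: does the number stay put when the kind of energy, the level or the surroundings change? The terms have to be fixed before anything else: here the level is ωB97M-V/def2-TZVP//B3LYP-D3(BJ)/def2-SVP in the gas phase, energies are told in electronic energy and a barrier is measured from the reactant at its lowest located minimum, save where something else is named. The calculation places the saddle point at a barrier of 31.4 kcal/mol at ωB97M-V/def2-TZVP//B3LYP-D3(BJ)/def2-SVP in the gas phase, in electronic energy, above the reactant at its lowest located minimum.

What becomes of that number once zero-point energy is included? With that term, the step has a barrier of 29.6 kcal/mol at ωB97M-V/def2-TZVP//B3LYP-D3(BJ)/def2-SVP in the gas phase, in electronic energy with zero-point energy, above the reactant at its lowest located minimum. The enthalpy of activation is the difference in enthalpy between the saddle point and the reactant, the electronic difference with zero-point and thermal energy added in. For this step, the enthalpy brings a barrier of 29.4 kcal/mol at ωB97M-V/def2-TZVP//B3LYP-D3(BJ)/def2-SVP in the gas phase, in enthalpy, above the reactant at its lowest located minimum. Free energy is the next thing to check, and it yields a barrier of 30.8 kcal/mol at ωB97M-V/def2-TZVP//B3LYP-D3(BJ)/def2-SVP in the gas phase, in free energy (harmonic, 1 atm), above the reactant at its lowest located minimum. The low modes are a separate choice, and their treatment yields a barrier of 30.1 kcal/mol at ωB97M-V/def2-TZVP//B3LYP-D3(BJ)/def2-SVP in the gas phase, in free energy (low modes after Grimme, 1 atm), above the reactant at its lowest located minimum. What of the standard state? The harmonic treatment answers with a barrier of 30.8 kcal/mol at ωB97M-V/def2-TZVP//B3LYP-D3(BJ)/def2-SVP in the gas phase, in free energy (harmonic, 1 M), above the reactant at its lowest located minimum. The treatment of the low modes answers with a barrier of 30.1 kcal/mol at ωB97M-V/def2-TZVP//B3LYP-D3(BJ)/def2-SVP in the gas phase, in free energy (low modes after Grimme, 1 M), above the reactant at its lowest located minimum.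

What happens when the geometries stay and only the level is exchanged? On the geometries optimised at B3LYP-D3(BJ)/def2-SVP, the saddle point's and those of the minima on both sides, the barrier in electronic energy above the reactant at its lowest located minimum in the gas phase comes to 25.9 kcal/mol at B3LYP-D3(BJ)/def2-SVP, 28.0 kcal/mol at B3LYP/6-31G(d), 24.2 kcal/mol at B3LYP-D3(BJ)/def2-TZVP, 33.0 kcal/mol at M06-2X/def2-TZVP and 31.4 kcal/mol at ωB97M-V/def2-TZVP. Each exchange can also be set against the level of the geometry itself. Consider one of them: in electronic energy in the gas phase, the change from B3LYP-D3(BJ)/def2-SVP to B3LYP/6-31G(d)//B3LYP-D3(BJ)/def2-SVP raises the barrier, counted from the reactant at its lowest located minimum, by 2.1 kcal/mol. Then, in electronic energy in the gas phase, the change from B3LYP-D3(BJ)/def2-SVP to B3LYP-D3(BJ)/def2-TZVP//B3LYP-D3(BJ)/def2-SVP lowers the barrier, counted from the reactant at its lowest located minimum, by 1.7 kcal/mol. And again, in electronic energy in the gas phase, the change from B3LYP-D3(BJ)/def2-SVP to M06-2X/def2-TZVP//B3LYP-D3(BJ)/def2-SVP raises the barrier, counted from the reactant at its lowest located minimum, by 7.1 kcal/mol.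

Remaining to be asked is what surroundings do to the barrier. Take one solvent: at B3LYP-D3(BJ)/def2-SVP, in electronic energy, a conductor-like polarizable continuum model of acetonitrile in place of the gas phase lowers the barrier, counted from the reactant at its lowest located minimum, by 2.2 kcal/mol. Alongside it, at B3LYP-D3(BJ)/def2-SVP, in electronic energy, the SMD (solvation model based on density) continuum model of acetonitrile in place of the gas phase lowers the barrier, counted from the reactant at its lowest located minimum, by 1.3 kcal/mol. Another solvent comes next: at B3LYP-D3(BJ)/def2-SVP, in electronic energy, a conductor-like polarizable continuum model of toluene in place of the gas phase lowers the barrier, counted from the reactant at its lowest located minimum, by 1.1 kcal/mol. Alongside it, at B3LYP-D3(BJ)/def2-SVP, in electronic energy, the SMD (solvation model based on density) continuum model of toluene in place of the gas phase moves the barrier, counted from the reactant at its lowest located minimum, by 0.2 kcal/mol: the two values count as about the same.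

Where does the step lead? The calculation finds a reaction energy of -8.3 kcal/mol at B3LYP-D3(BJ)/def2-SVP in the gas phase, in electronic energy, between the minima at the two ends of the path. The step has a reaction energy of -10.3 kcal/mol at ωB97M-V/def2-TZVP//B3LYP-D3(BJ)/def2-SVP in the gas phase, in electronic energy, between the minima at the two ends of the path.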